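`C[C@@H:5]1[O:9][O:2][O:4][C@@H:6]1C`

Start with the two ring carbons, C5 and C6: each carries one methyl group and one hydrogen, and the two are bonded to each other. What closes the ring? A chain of three oxygens, O9, O2 and O4, with O9 on C5 and O4 on C6, for five ring atoms in all. Here is the step as drawn: `C[C@@H:5]1[O:9][O:2][O:4][C@@H:6]1C>>C[CH:5]=[O:9].C/[CH:6]=[O+:4]/[O-:2]`. As drawn, from left to right, this step is a cycloreversion of a primary ozonide to a carbonyl oxide and a carbonyl compound. Which bonds break? C6-C5 and O2-O9, and these two breaks split the ring into two molecules. What is new in them? The carbonyl compound is `C[CH:5]=[O:9]`, where O9-C5 rises to a double bond. The carbonyl oxide is `C/[CH:6]=[O+:4]/[O-:2]`, where C6-O4 rises to a double bond, O4 bears a formal positive charge and the end oxygen O2 a formal negative charge. Both barriers are electronic energies in the gas phase, counted from the reactant at its lowest located minimum, on geometries from B3LYP-D3(BJ)/def2-SVP. 26.6 kcal/mol at M06-2X/def2-TZVP, 25.1 kcal/mol at ωB97M-V/def2-TZVP: this step's barrier moves by -1.5 kcal/mol between the two. Its class, 31 steps computed alike, has a median of -1.4 kcal/mol for that change, with eight of ten from -1.8 kcal/mol to -1.3 kcal/mol: this step lies inside that span. Add the class's median to a barrier at M06-2X/def2-TZVP: in eight of ten or more of these steps the sum lay within 0.4 kcal/mol of the barrier at ωB97M-V/def2-TZVP; on a next step of the class allow for as much. This step's own barriers, 26.6 kcal/mol at M06-2X/def2-TZVP and 25.1 kcal/mol at ωB97M-V/def2-TZVP, differ by 1.5 kcal/mol; adding the median gives 25.2 kcal/mol and leaves 0.1 kcal/mol: within the allowance. The 31 steps counted include this step. ωB97M-V/def2-TZVP puts the barriers of this class too high, and here B3LYP-D3(BJ)/def2-SVP happens to be the better guide: in the gas phase it gives this step an electronic barrier of 15.4 kcal/mol above the reactant at its lowest located minimum.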